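`CC(C)[C:5](=[CH2:4])[CH2:8][N:1]=[N+:6]=[N-:9]`

Two bonds have to change here: N9-C4 has to form and N1-C8 has to break. The step as drawn is `CC(C)[C:5](=[CH2:4])[CH2:8][N:1]=[N+:6]=[N-:9]>>CC(C)[C:5]([CH2:4][N:9]=[N+:6]=[N-:1])=[CH2:8]`.

On the left, C5 carries the isopropyl group and two methylene carbons: C4, joined to it by a double bond, and C8, joined to it by a single bond. C8 holds the azide group through N1, and the nitrogens run N1, N6, N9, with N9 at the free end. Read along the chain, the left side runs C4, C5, C8, N1, N6, N9. The new bond has to tie the two outer atoms of that run, C4 and N9, while the link between C8 and N1 in the middle is cut. On the right, the run reads C8, C5, C4, N9, N6, N1: the azide group hangs on C4 through N9, and N1 sits at the free end. C5-C4 drops to a single bond and C8-C5 rises to a double bond. C4 starts as the double-bonded end and C8 as the carbon holding nitrogen; on the right those two roles are swapped. The isopropyl group stays on C5 on both sides of the arrow.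

The step drawn here, read from left to right, is a [3,3]-sigmatropic shift of an allylic azide (Winstein rearrangement). The molecules on the two sides of this step are the same, though atoms have changed places: the step is degenerate.

The setting, unless another is named: electronic energy, B3LYP-D3(BJ)/def2-SVP, the gas phase, with a barrier measured from the minimum at the reactant end of the path. Bond orders are Wiberg bond orders in the IAO basis and charges are IAO charges.

The atoms to watch are N9 and C4 on one side and N1 and C8 on the other. In the calculation, the point at 3% of the stretch of the path in which the bonds change has an electronic energy at B3LYP-D3(BJ)/def2-SVP in the gas phase of 9.1 kcal/mol above the minimum at the reactant end of the path, with 2.62 Å for N9-C4 (bond order 0.05), 1.54 Å for N1-C8 (0.87).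

Where does the transition state lie? The transition state lies at 50% of the stretch of the path in which the bonds change.

How high is the climb? The shift has a barrier that comes to 24.7 kcal/mol above the minimum at the reactant end of the path, in electronic energy at B3LYP-D3(BJ)/def2-SVP in the gas phase. Beside it stands a barrier that comes to 27.1 kcal/mol above the minimum at the reactant end of the path, in electronic energy at ωB97M-V/def2-TZVP//B3LYP-D3(BJ)/def2-SVP in the gas phase.

How far have the two bonds changed at the transition state? The two forming and breaking bonds have made 50% of their change in bond order at the transition state, on average: by that measure (under 40% early, over 60% late) it is central; where it lies on the way, in per cent of the stretch, is another measure. The path has a single stage.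

On the other side of the top, the same four atoms are the ones to look at: N9 with C4, and N1 with C8. In the computed path, the point at 75% of the stretch of the path in which the bonds change has an electronic energy at B3LYP-D3(BJ)/def2-SVP in the gas phase of 17.9 kcal/mol above the minimum at the reactant end of the path, with 1.75 Å for N9-C4 (bond order 0.70), 2.35 Å for N1-C8 (0.15).

At 75% of that stretch the path is not yet at its end: the energy there lies 18.0 kcal/mol above the minimum at the product end of the path. The step has a reaction energy that comes to -0.1 kcal/mol between the minima at the two ends of the path, in electronic energy at B3LYP-D3(BJ)/def2-SVP in the gas phase.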